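`Br[C:2]([CH:7]=[C:1]=[O:8])=[O:10].[CH2:9]=[O:4]`

Two bonds have to be made in this case, O10-C9 and C1-O4, and no bond of the drawn structures is lost outright. The reactants are `Br[C:2]([CH:7]=[C:1]=[O:8])=[O:10]`, in which the cumulated unit of C7, C1 and O8 is joined through C7 to the carbonyl carbon C2 that carries bromine and O10, and `[CH2:9]=[O:4]`, whose carbonyl group supplies C9 and O4. The product is `Br[C:2]1=[CH:7][C:1](=[O:8])[O:4][CH2:9][O:10]1`, a six-membered ring built from C2, C7, C1, O4, C9 and O10.

The drawn structures show what goes along with the two closures. C2-C7 rises to a double bond. O10-C2 drops to a single bond, C7-C1 drops to a single bond, and C9-O4 drops to a single bond. O8 stays outside the ring as the carbonyl oxygen on C1.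

Several things are left open by the drawings. Does the ring close in a single event, or does an intermediate with only one of the new bonds lie on the way? Where along the bond changes does the top of the energy profile stand? How high is it? And how far apart are the atoms of O10-C9 and of C1-O4 at given positions on the path?

Two conventions are needed for what comes next. For the bonding, by bond order is meant the Wiberg bond order in the IAO basis. For the energies, barriers are counted from the complex of the two partners; unless something else is named they are given in electronic energy, in the gas phase, at B3LYP-D3(BJ)/def2-SVP.

As to the shape of the profile, the path runs in one stage.

The place to look near the reactant end is the pair of gaps between the two molecules, from O10 to C9 and from C1 to O4. In the calculation, at 24% of the stretch of the path in which the bonds change the electronic energy at B3LYP-D3(BJ)/def2-SVP in the gas phase is 5.3 kcal/mol above the complex of the two partners, with O10-C9 at 2.35 Å (bond order 0.08), C1-O4 at 2.18 Å (0.15).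

The next matter is the position of the saddle point. On the computed path, the transition state comes at 47% of the stretch of the path in which the bonds change, and judged by how far the bond changes have come, the transition state is early. The height of the climb is a barrier in electronic energy above the complex of the two partners at B3LYP-D3(BJ)/def2-SVP in the gas phase that comes to 6.2 kcal/mol. A single-point evaluation on the same geometries yields a barrier in electronic energy above the complex of the two partners at ωB97M-V/def2-TZVP//B3LYP-D3(BJ)/def2-SVP in the gas phase that comes to 9.5 kcal/mol.

Beyond the saddle point the question is where each new bond passes the midpoint of its own change. According to the bond-order analysis, C1-O4 reaches half of its change at 62% of the stretch of the path in which the bonds change. For the other contact, O10-C9 reaches half of its change at 71% of that stretch.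

What remains is the product end of the stretch, where the same two distances can be inspected once again alongside the energy. There, at 97% of the stretch of the path in which the bonds change the electronic energy at B3LYP-D3(BJ)/def2-SVP in the gas phase is 12.9 kcal/mol below the complex of the two partners, with O10-C9 at 1.53 Å (bond order 0.82), C1-O4 at 1.42 Å (0.91).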